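Problem as set. Two small molecules swap groups: `[H]/N=[CH:9]\[CH:3]=O.[H]/N=[CH:6]\[NH2:5]>>[H]/N=[CH:9]\[CH:6]=N/[H].O=[CH:3][NH2:5]`. What is the barrier, and what are the four changing distances at the transition state? The level is B3LYP-D3/TZVP in the gas phase and the energies are given in electronic energy, unless something else is named; a barrier is counted from the separate reactants, each as the data set optimised it on its own. The RGD1 data set gives the energies, at B3LYP-D3/TZVP; ours, on the set's geometries, are the bond orders and charges, at B3LYP-D3(BJ)/def2-SVP; the set assigned the saddle point to this reaction with a trained classifier, and it reports no path followed from it at a DFT level.

Solution, from the drawn structures. In `[H]/N=[CH:9]\[CH:3]=O` the formyl carbon C3 is bonded to the imine carbon C9. In `[H]/N=[CH:6]\[NH2:5]` the amino nitrogen N5 is bonded to the carbon C6, which also carries an imine nitrogen. On the product side, `O=[CH:3][NH2:5]` has C3 on N5, and `[H]/N=[CH:9]\[CH:6]=N/[H]` has C6 on C9. So the bookkeeping is short: C3-C9 breaks, N5-C6 breaks, N5-C3 forms, C6-C9 forms. The four reacting atoms make a ring of four at the saddle point. No hydrogen changes its place between the two sides.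

What a solver has to decide is how costly such a four-centre exchange is, and what the ring looks like.

On the cost, the forecaster reasoned that four centres in a tight ring would overlap poorly. It mistakenly thought that neither partner offers a pi system that could ease the exchange; in fact both have pi bonds at the reacting carbons. The forecaster pictured some polar character that should soften the cost, with the neighbouring heteroatoms expected to spread charge. Breaking a carbon-carbon and a carbon-nitrogen bond at once should, in the forecaster's view, remain very expensive.

The calculation gives a 69.0 kcal/mol barrier in electronic energy at B3LYP-D3/TZVP in the gas phase (above the separate reactants, each as the data set optimised it on its own). On the barrier: the blind forecast of 60.0 kcal/mol for the barrier in electronic energy at B3LYP-D3/TZVP in the gas phase (above the separate reactants, each as the data set optimised it on its own) lies 9.0 kcal/mol under the calculated value. For the two sides against each other the calculation gives a reaction energy in electronic energy at B3LYP-D3/TZVP in the gas phase (between the molecules of the two sides, each as the data set optimised it on its own) that comes to -11.3 kcal/mol. The way back then shows an 80.4 kcal/mol reverse barrier in electronic energy at B3LYP-D3/TZVP in the gas phase (above the separate products, each as the data set optimised it on its own).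

On the geometry, the forecaster expected C3-C9 to be stretched beyond a single bond but not severed. The forecaster reasoned that N5-C3 should be the shorter of the two, since it thought that nitrogen attacks a carbonyl carbon early and tightly.

For the whole ring the calculation gives C6-C9 at 1.97 Å and N5-C3 at 1.53 Å and C3-C9 at 2.16 Å and N5-C6 at 1.60 Å at the transition state. On the breaking carbon-carbon bond: the forecast of 2.10 Å for C3-C9 is 0.06 Å shorter than the calculated value and counts as a hit. On the new carbon-nitrogen bond: the forecast of 1.95 Å for N5-C3 is 0.42 Å longer than the calculated value.

Note to self on what those lengths mean in bonding terms. The bond orders are of Wiberg's kind, in the IAO basis and the charges are IAO charges, at B3LYP-D3(BJ)/def2-SVP on the data set's geometries. For the two forming bonds, the bond order of C6-C9 at the transition state, 0.43, is smaller than that of N5-C3, 0.81. For the two breaking bonds, the bond order of N5-C6 at the transition state, 0.73, is larger than that of C3-C9, 0.28. As shares of each bond's own change: N5-C3 has made 65% of its change in bond order at the transition state, and C3-C9 has made 71% of its change in bond order. For the other pair, C6-C9 has made 43% of its change in bond order, and N5-C6 has made 38% of its change in bond order. The pairwise reading that I want to remember: at the transition state, N5-C3 is further along than C6-C9, and at the transition state, C3-C9 is further along than N5-C6. Over the whole ring, the four forming and breaking bonds have made 54% of their change in bond order on average at the transition state, and this is a central transition state. The calculation also gives a synchronicity of 0.83 at the transition state.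

How is the charge spread over the ring? The calculation puts a charge of 0.27 e on C3 at the transition state and a charge of -0.31 e on N5. The other two ring atoms carry a charge of -0.12 e on C9 and a charge of 0.10 e on C6.

Answer: a barrier of 69.0 kcal/mol in electronic energy at B3LYP-D3/TZVP in the gas phase (above the separate reactants, each as the data set optimised it on its own); C6-C9 at 1.97 Å and N5-C3 at 1.53 Å and C3-C9 at 2.16 Å and N5-C6 at 1.60 Å at the transition state.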